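`C=C(C)C(C)[NH:7]C.[N:6]#[N:1]`

Let us start with the bonds. N7-H7 breaks, N7-N6 forms, N1-H7 forms, N1-N6 drops from a triple to a double bond, and that is the whole step as we draw it. The amine `C=C(C)C(C)[NH:7]C` carries H7 on N7, next to a methyl group and the carbon that bears the alkene arm. The other partner is `[N:6]#[N:1]`, with atoms N6 and N1. In the product `[H]/[N:1]=[N:6]\[N:7](C)C(C)C(=C)C` we find N7 joined to N6, and the former H7 now sits on N1. With labels, we write `C=C(C)C(C)[NH:7]C.[N:6]#[N:1]>>C=C(C)C(C)[N:7](C)/[N:6]=[N:1]\[H]`.

At the saddle point the reacting atoms N7, N6, N1 and H7 form a ring of four atoms. We found that geometry, and the minima on both sides of it, at B3LYP-D3(BJ)/def2-SVP in the gas phase. Every other level we discuss is a single point on those structures.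

Now we need an energy, and a convention for it: barriers are counted from the separated molecules; unless something else is named they are given in electronic energy, in the gas phase, at B3LYP-D3(BJ)/def2-SVP.

What do we want to know? How high is the barrier of this step? What does the dispersion term do to it? What does going to another level do to it?

We take the shifts before the barriers. Staying with the geometry's own level, at B3LYP-D3(BJ)/def2-SVP, in electronic energy, the D3(BJ) dispersion term lowers the barrier, counted from the separated molecules, by 4.2 kcal/mol. Then we turn to the remaining level, and set against B3LYP-D3(BJ)/def2-SVP, ωB97M-V/def2-TZVP//B3LYP-D3(BJ)/def2-SVP raises the barrier, counted from the separated molecules, by 12.3 kcal/mol, both in electronic energy in the gas phase.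

That leaves the barriers themselves, which we write on the board level by level: keeping the structures of the saddle point and of the minima on both sides as B3LYP-D3(BJ)/def2-SVP gave them, the barrier in electronic energy above the separated molecules in the gas phase is 85.2 kcal/mol at B3LYP-D3(BJ)/def2-SVP, 89.4 kcal/mol at B3LYP/def2-SVP and 97.5 kcal/mol at ωB97M-V/def2-TZVP.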